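Only the structures were to hand: `[C@@H]1(/[C:8]([O:9][CH2:5][CH:3]=[CH2:1])=[CH:4]\CC)N(CCCC1)C(C(=O)C(C)(CC)C)=O>>C1C[C@H]([C:8]([C@H:4](CC)[CH2:1][CH:3]=[CH2:5])=[O:9])N(CC1)C(C(C(C)(C)CC)=O)=O`. The forecaster thought at once of the allyl group moving from oxygen to carbon in one cyclic shift. This is the Claisen rearrangement of an allyl enol ether.

In the reactant O9 joins C8 to the allyl chain at C5, and C8 is double-bonded to C4, which carries an ethyl group. C8 also carries the ring carbon next to an acylated nitrogen. In the product C1-C4 has formed and C5-O9 is broken; C1-C3 and C8-C4 have dropped to single bonds, O9 is a carbonyl oxygen on C8, and C3-C5 is the double bond of a terminal alkene.

The forecaster reasoned that the unsubstituted parent would be the yardstick for the barrier. The forecaster reasoned that the ring on C8 would favour the developing carbonyl carbon and so accelerate the shift. The forecaster thought that the acylated nitrogen might add a small further effect. The ethyl group on C4 was thought to add a mild cost at the forming bond. The forecaster judged that the open terminal carbon C1 would offer low hindrance. The forecaster concluded that the barrier would lie a little below that of the parent. For the transition state, the forecaster reasoned that the substituent on C8 would loosen the structure and stretch C5-O9 slightly beyond its length in the parent. C1-C4 should stay long because the substituted terminus C4 would approach less readily.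

OrbMol v2 (a neural network potential) gave both energies and geometries. The measure is gas-phase electronic energy, from the minimum on the reactant side, unless said otherwise.

The height of the step comes first. The calculation yields a 31.1 kcal/mol barrier; the blind guess of 27.0 kcal/mol for the barrier turned out 4.1 kcal/mol too low. For the step as a whole there is a reaction energy of -20.5 kcal/mol, between the two end minima. The barrier rests on a single starting conformer.

Now the bonds at the saddle point. Bond orders are Wiberg values, computed with GFN2-xTB. The two bonds that form and break appear with a C5-O9 bond order of 0.46 at the saddle point and a C1-C4 bond order of 0.33. Around them, the same structure has a C8-C4 bond order of 1.45 and an O9-C8 bond order of 1.36. On the allyl side it has a C3-C5 bond order of 1.37 and a C1-C3 bond order of 1.55.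

The lengths complete the picture. For the carbon-oxygen bond, the reactant has C5-O9 measuring 1.42 Å at the reactant end. The saddle point shows a C5-O9 separation of 1.88 Å in the transition structure; the forecast of 2.00 Å for C5-O9 came out 0.12 Å too long. For the new carbon-carbon bond, the product has C1-C4 at 1.53 Å at the product end of the path. Set against that figure stands a C1-C4 distance of 2.22 Å in the transition structure, and the guess of 2.30 Å for C1-C4 proved 0.08 Å too long. The potential imitates ωB97M-V with def2-TZVPD. The energy of the saddle point was lowered by three tenths of a kcal/mol, a shift fitted to DFT on similar steps.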